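Let us start with what sits on the board. In `C=[C:4](/[C:9](N)=[CH:6]\C)[CH:5]([NH2:3])O` the carbon C5 carries a hydroxyl group and the nitrogen N3, and N3 still has its two hydrogens, one of them named H3. C5 is joined to C4, and C4 carries a methylene end through a double bond. C4 is also joined to C9, and C9 carries an amino group of its own. C9 is double-bonded to C6, and C6 carries a methyl group. So two nitrogens stand on this skeleton, one on C5 and one on C9.

With labels on the reacting atoms, we write the step as `C=[C:4](/[C:9](N)=[CH:6]\C)[CH:5](O)[NH2:3]>>[H]/[N:3]=[CH:5]\O.C=[C:4]=[C:9](N)[CH2:6]C`. Now we can count the changes on the drawing. C6-H3 forms, while N3-H3 and C5-C4 break. C5-N3 gains double-bond character, C9-C4 gains double-bond character, and C9-C6 drops to a single bond. The atoms H3, N3, C5, C4, C9 and C6 form a ring of six atoms at the transition state. One molecule becomes two fragments, and a chain of double bonds appears at C4 and C9.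

Before we open the calculation, we hear out a forecaster who saw only the drawings. The forecaster reasoned that the hydroxyl on C5 and the lone pair on N3 would stabilize the developing double bond between carbon and nitrogen, and that C5 would then let go of C4 more willingly. The amino group on C9 should push electron density toward C6, and that density should make C6 a good acceptor for a proton-like hydrogen. The forecaster argued that the need to rehybridize C4 would work against all this, and that trading a sigma bond for a pi bond would add to the bill. It concluded that the barrier should come out somewhat below the usual range for carbon-carbon cases. For the hydrogen itself the forecaster expected the breaking of N3-H3 to lead the forming of C6-H3, since H3 should still stand nearer nitrogen than carbon at the top. The transition state should be central overall. The forecaster pictured a single passage with no intermediate and no hidden second stage.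

Now we turn to the calculation, and we fix our terms on the board. Unless something else is named, an energy here is an electronic energy at B3LYP-D3(BJ)/def2-SVP in the gas phase, and a barrier is counted from the minimum at the reactant end of the path. The bond orders are of Wiberg's kind, in the IAO basis and the charges are IAO charges.

We mark three contacts on the drawing and follow them along the path: C6-H3, N3-H3 and C5-C4. Where do they stand near the start of the stretch? At 2% of the stretch of the path in which the bonds change the electronic energy at B3LYP-D3(BJ)/def2-SVP in the gas phase is 13.9 kcal/mol above the minimum at the reactant end of the path, with C6-H3 at 1.94 Å (bond order 0.06), N3-H3 at 1.02 Å (0.85), C5-C4 at 1.56 Å (0.94).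

Next we look for the summit. Where on the path does it lie? The transition state comes at 48% of the stretch of the path in which the bonds change. And what do our three contacts look like up there? At 48% of the stretch of the path in which the bonds change the electronic energy at B3LYP-D3(BJ)/def2-SVP in the gas phase is 51.2 kcal/mol above the minimum at the reactant end of the path, with C6-H3 at 1.17 Å (bond order 0.73), N3-H3 at 1.77 Å (0.18), C5-C4 at 1.82 Å (0.58). The forecast that H3 would still stand nearer nitrogen than carbon at the top does not hold.

How high is that summit, counted from the start? For the climb as a whole the calculation gives a barrier in electronic energy above the minimum at the reactant end of the path at B3LYP-D3(BJ)/def2-SVP in the gas phase that comes to 51.2 kcal/mol. Right beside it stands a barrier in electronic energy above the minimum at the reactant end of the path at ωB97M-V/def2-TZVP//B3LYP-D3(BJ)/def2-SVP in the gas phase that comes to 56.6 kcal/mol. On the height of the climb, the blind forecast of 37.0 kcal/mol for the barrier in electronic energy above the minimum at the reactant end of the path at B3LYP-D3(BJ)/def2-SVP in the gas phase lies 14.2 kcal/mol under the calculated value. The blind forecast that the transition state would be central does not hold: judged by how far the bond changes have come, the transition state is late.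

Let us take the moving hydrogen next, with its two bonds side by side. Now the sequence: the forecast that N3-H3 would change before C6-H3 along the path does not hold: along the path N3-H3 and C6-H3 change together. C6-H3 reaches half of its change at 32% of the stretch of the path in which the bonds change, and N3-H3 reaches half of its change at 31% of that stretch.

That leaves the carbon skeleton, so we move our finger to the bond between C5 and C4. C5-C4 reaches half of its change at 55% of that stretch. Along the path C5-C4 lags behind C6-H3, and along the path N3-H3 changes before C5-C4. What about the overall form of the path? The blind forecast that the path would run in one stage holds: the path has a single stage.

One more mark goes on the board, at the far edge of the stretch, with the same three contacts. At 99% of the stretch of the path in which the bonds change the electronic energy at B3LYP-D3(BJ)/def2-SVP in the gas phase is 36.3 kcal/mol above the minimum at the reactant end of the path, with C6-H3 at 1.11 Å (bond order 0.90), N3-H3 at 2.17 Å (0.02), C5-C4 at 2.38 Å (0.09). At 99% of that stretch the path is not yet at its end: the energy there lies 14.8 kcal/mol above the minimum at the product end of the path. The whole step comes with a 21.5 kcal/mol reaction energy in electronic energy between the minima at the two ends of the path at B3LYP-D3(BJ)/def2-SVP in the gas phase.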